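The question is what barrier the step `C[C:1]([O:3][C@@H:9](C1OCCO1)[CH:2]=[CH2:8])=[NH:5]>>C[C:1](=[O:3])[NH:5][CH2:8]/[CH:2]=[CH:9]/C1OCCO1` must cross and what its transition state looks like.

The forecaster thought that one concerted shift would carry the six atoms C1, O3, C9, C2, C8 and N5 through a cyclic array. As drawn, O3-C9 breaks and N5-C8 forms, C1-O3 and C9-C2 rise to double bonds, and N5-C1 and C2-C8 drop to single bonds. C9 carries the dioxolane ring, C1 carries the methyl group, and C8 is the terminal alkene carbon. The forecaster reasoned that the secondary carbon C9 should tolerate partial positive charge at the breaking end, which should help the cleavage. It reasoned that the two dioxolane oxygens would withdraw electrons and partly cancel that help. The forecaster argued that the unsubstituted nitrogen and the methyl on C1 would give no strong polarization toward an ion pair. It expected a fairly synchronous transition state with two partial bonds of like length. The forecaster judged that O3-C9 would be a little shorter than N5-C8, since oxygen should leave reluctantly and nitrogen should attack an unactivated terminal alkene carbon. The forecaster reasoned that a neutral and unactivated imidate with no catalyst would have no easy way over its barrier. It argued that trading a carbon-nitrogen double bond and a carbon-oxygen single bond for a carbonyl and a carbon-nitrogen single bond should release energy. The forecaster concluded that the transition state would be central, since the partial bonds should lie roughly midway between bonded and broken and the energy released should pull the saddle only slightly toward the reactant.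

The step drawn here, read from left to right, is a [3,3]-sigmatropic rearrangement of an allylic imidate to an amide (the Overman type).

Take the oxygen side of the ring first: the path opens with O3-C9 measuring 1.42 Å at the reactant end of the path, and the saddle point has O3-C9 measuring 1.94 Å at the transition state. The forecast of 1.95 Å for O3-C9 was 0.01 Å too long, which counts as a hit. The nitrogen side of the ring closes the path with N5-C8 measuring 1.44 Å at the product end of the path, and the saddle point has N5-C8 measuring 2.19 Å at the transition state. The forecast of 2.05 Å for N5-C8 was 0.14 Å too short, which counts as a hit.

The next question is the energy of the step. Unless the sentence names something else, read every energy as electronic energy at B3LYP-D3(BJ)/def2-SVP in the gas phase and every barrier as measured from the reactant at its lowest located minimum. The path has a single stage. Across the whole step the calculation gives a -18.3 kcal/mol reaction energy between the reactant and the product, each at its lowest located minimum, in electronic energy at B3LYP-D3(BJ)/def2-SVP in the gas phase. The reactant then faces a barrier that comes to 35.2 kcal/mol above the reactant at its lowest located minimum, in electronic energy at B3LYP-D3(BJ)/def2-SVP in the gas phase. The blind forecast of 28.0 kcal/mol for the barrier in electronic energy above the reactant at its lowest located minimum at B3LYP-D3(BJ)/def2-SVP in the gas phase was 7.2 kcal/mol too low.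

The last question is the look of the transition state. At the saddle point the reacting atoms form a ring of six atoms, arranged as a chair. The bond orders are of Wiberg's kind, in the IAO basis and the charges are IAO charges. On the oxygen the computed structures carry -0.34 e on O3 at the reactant end of the path and -0.48 e on O3 at the transition state. The alkene end carries -0.28 e on C8 at the reactant end of the path and -0.15 e on C8 at the transition state. The two partial bonds stand at a bond order of 0.40 for O3-C9 and a bond order of 0.31 for N5-C8. Around the ring the saddle point has a bond order of 1.32 for C1-O3 and a bond order of 1.36 for C9-C2. Beside them stand a bond order of 1.56 for N5-C1 and a bond order of 1.54 for C2-C8. O3-C9 stands at 57% of its change in bond order, while N5-C8 stands at 31% of its change in bond order. O3-C9 is further along than N5-C8 at the transition state. By this measure the transition state is less synchronous than the forecaster expected. The two forming and breaking bonds have made 44% of their change in bond order on average at the transition state. The blind forecast that the transition state would be central holds: the saddle point is central.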